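`C/[CH:4]=[CH:1]/[CH:7]=[CH2:3].Fc1ccccc1C[CH:5]=[O:2]`

On the diene, a methyl group sits on C4, one end of the four-carbon chain C4, C1, C7, C3, while the other end, C3, is a methylene end with hydrogens alone. On the aldehyde, C5 carries one hydrogen and a methylene group, and that methylene links C5 to a benzene ring with a fluorine on the ring carbon next to the point of attachment; O2 is the carbonyl oxygen. The reaction as drawn is `C/[CH:4]=[CH:1]/[CH:7]=[CH2:3].Fc1ccccc1C[CH:5]=[O:2]>>C[C@@H:4]1[CH:1]=[CH:7][CH2:3][C@H:5](Cc2ccccc2F)[O:2]1`. As drawn, from left to right, this step is a hetero-Diels-Alder reaction of a diene with a heterodienophile. Two bonds form, C3-C5 and C4-O2, and they close a ring of six atoms in the product, where C4 and C5 flank O2. C5-O2, C1-C4 and C3-C7 each drop to a single bond, and C7-C1 rises to a double bond.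

The calculation locates an endo saddle point in which the reacting atoms form a ring of six atoms. This structure and the minima on both sides were optimised at B3LYP-D3(BJ)/def2-SVP, and every other level here is a single point on those geometries. What does the barrier come to at the geometry's own level, what reaction energy goes with it, and how far do both numbers differ from level to level? Unless something else is named, an energy here is an electronic energy at B3LYP-D3(BJ)/def2-SVP in the gas phase and a barrier is counted from the separated molecules. For this saddle point the calculation gives a barrier that comes to 13.6 kcal/mol above the separated molecules, in electronic energy at B3LYP-D3(BJ)/def2-SVP in the gas phase. The step as a whole comes with a reaction energy that comes to -28.4 kcal/mol between the separate, relaxed molecules of the two sides, in electronic energy at B3LYP-D3(BJ)/def2-SVP in the gas phase.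

The first single point exchanges the basis set and yields a barrier that comes to 12.8 kcal/mol above the separated molecules, in electronic energy at B3LYP-D3(BJ)/6-31G(d)//B3LYP-D3(BJ)/def2-SVP in the gas phase. Its value for the whole step is a reaction energy that comes to -28.5 kcal/mol between the separate, relaxed molecules of the two sides, in electronic energy at B3LYP-D3(BJ)/6-31G(d)//B3LYP-D3(BJ)/def2-SVP in the gas phase. With B3LYP-D3(BJ)/def2-SVP as the reference, B3LYP-D3(BJ)/6-31G(d)//B3LYP-D3(BJ)/def2-SVP moves the barrier, counted from the separated molecules, by no more than 0.8 kcal/mol, in electronic energy in the gas phase: the two values count as about the same.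

The next single point keeps that basis set and takes the bare functional, which yields a barrier that comes to 25.1 kcal/mol above the separated molecules, in electronic energy at B3LYP/6-31G(d)//B3LYP-D3(BJ)/def2-SVP in the gas phase. The whole step then carries a reaction energy that comes to -21.5 kcal/mol between the separate, relaxed molecules of the two sides, in electronic energy at B3LYP/6-31G(d)//B3LYP-D3(BJ)/def2-SVP in the gas phase. With B3LYP-D3(BJ)/def2-SVP as the reference, B3LYP/6-31G(d)//B3LYP-D3(BJ)/def2-SVP gives a barrier, counted from the separated molecules, that is 11.5 kcal/mol higher, in electronic energy in the gas phase.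

Another functional on another basis set comes next, with a barrier that comes to 15.6 kcal/mol above the separated molecules, in electronic energy at PBE0-D3(BJ)/def2-TZVP//B3LYP-D3(BJ)/def2-SVP in the gas phase. For the whole step this level has a reaction energy that comes to -31.8 kcal/mol between the separate, relaxed molecules of the two sides, in electronic energy at PBE0-D3(BJ)/def2-TZVP//B3LYP-D3(BJ)/def2-SVP in the gas phase. With B3LYP-D3(BJ)/def2-SVP as the reference, PBE0-D3(BJ)/def2-TZVP//B3LYP-D3(BJ)/def2-SVP gives a barrier, counted from the separated molecules, that is 2.0 kcal/mol higher, in electronic energy in the gas phase.

A further functional, back on the basis set of the geometry's own level, yields a barrier that comes to 16.7 kcal/mol above the separated molecules, in electronic energy at ωB97X-D/def2-SVP//B3LYP-D3(BJ)/def2-SVP in the gas phase. The whole step stands at a reaction energy that comes to -34.2 kcal/mol between the separate, relaxed molecules of the two sides, in electronic energy at ωB97X-D/def2-SVP//B3LYP-D3(BJ)/def2-SVP in the gas phase. With B3LYP-D3(BJ)/def2-SVP as the reference, ωB97X-D/def2-SVP//B3LYP-D3(BJ)/def2-SVP gives a barrier, counted from the separated molecules, that is 3.1 kcal/mol higher, in electronic energy in the gas phase.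

The final single point yields a barrier that comes to 19.9 kcal/mol above the separated molecules, in electronic energy at ωB97M-V/def2-TZVP//B3LYP-D3(BJ)/def2-SVP in the gas phase. Its figure for the whole step is a reaction energy that comes to -29.9 kcal/mol between the separate, relaxed molecules of the two sides, in electronic energy at ωB97M-V/def2-TZVP//B3LYP-D3(BJ)/def2-SVP in the gas phase. With B3LYP-D3(BJ)/def2-SVP as the reference, ωB97M-V/def2-TZVP//B3LYP-D3(BJ)/def2-SVP gives a barrier, counted from the separated molecules, that is 6.3 kcal/mol higher, in electronic energy in the gas phase.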